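Reading the reactant `C[O:2][C@:8]1(C)[N:1]=[N:4]1` as drawn: the carbon C8 carries a methoxy group, attached through O2, and a methyl group, and its other two bonds go to N1 and N4. C8 has no hydrogen on it. Neither nitrogen carries anything beyond C8 and the other nitrogen: no hydrogen, no further group. O2 has a methyl group as its second neighbour. The reactant's ring has three atoms: C8, N1 and N4. Inside that ring, N1-N4 is drawn as a double bond, C8-N1 and C8-N4 as single bonds. No atom carries a formal charge.

The whole step as drawn: `C[O:2][C@:8]1(C)[N:1]=[N:4]1>>C[O:2][C:8]C.[N:1]#[N:4]`.

As drawn, from left to right, this step is a loss of dinitrogen from a diazirine to a carbene.

One molecule stands on the left of the arrow and two on the right: `C[C:8][O:2]C` and `[N:1]#[N:4]`. The six heavy atoms of the reactant are all still there, four in the first product and two in the second. C8-N1 breaks and C8-N4 breaks, in the same step, and no bond is drawn as forming. With those two bonds gone, the ring is gone as well, and N1 and N4 make up a separate molecule. N1-N4 is drawn as a triple bond there, with nothing else on either nitrogen. In the other product, C8 has two neighbours in place of four: O2 and the carbon of its methyl group. O2-C8 is drawn single on both sides of the arrow. Neither methyl group has a bond that changes.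

Both barriers count from the reactant at its lowest located minimum, at B3LYP-D3(BJ)/def2-SVP, with geometries and harmonic frequencies of that level, as an ideal gas at 298.15 K and 1 atm; in this class one molecule passes through the saddle point. Added here are the changes in zero-point energy and thermal enthalpy and the entropy term, which is minus the temperature times the change in entropy. 27.5 kcal/mol in electronic energy, 26.2 kcal/mol in free energy: a correction of -1.3 kcal/mol. Over 53 counted reactions of the class: a median of -2.1 kcal/mol, -2.8 kcal/mol to -1.3 kcal/mol for four in five; here it lies at the upper end of that range. Taking 2.1 kcal/mol off the electronic barrier of each of these reactions gave the one in free energy to within 0.8 kcal/mol in at least four cases in five: the margin to keep. Here: 27.5 kcal/mol less 2.1 kcal/mol leaves 25.4 kcal/mol, against 26.2 kcal/mol computed: 0.8 kcal/mol apart, inside the margin.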